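`O=C1CCC[CH:8]=[C:3]1Cl.FC(F)(F)[C:4](=[O:5])[O:1][OH:9]>>O=C1CCC[C@@H:8]2[C@@:3]1(Cl)[O:9]2.FC(F)(F)[C:4]([OH:5])=[O:1]`

`O=C1CCC[CH:8]=[C:3]1Cl.C[C:4](=[O:5])[O:1][OH:9]>>O=C1CCC[C@H:8]2[C@:3]1(Cl)[O:9]2.C[C:4]([OH:5])=[O:1]`

The two reactions shown share their class: either one, taken from left to right as drawn, is an epoxidation of an alkene by a peracid (the Prilezhaev reaction).

Apart from the hand of the epoxide, the one change between the two drawings is the group on C4: the trifluoromethyl member has a trifluoromethyl group there, the methyl member a methyl group. The two epoxides are drawn as mirror images, but the hand is arbitrary: each reaction gives both enantiomers. The left-hand side of each reaction holds a six-membered ring ketone and a peracid. The ketone carries a chlorine on C3, and C3 and C8 share a ring double bond. In the peracid, C4 has a double bond to O5 and a single bond to O1, and the chain runs on from O1 through O9 to H9. The right-hand side of each reaction holds two molecules: an epoxide built on the ketone ring, and a carboxylic acid. The epoxide is a three-membered ring with one oxygen. C8-O9 and C3-O9 form, and these close that ring. H9-O5 forms as well. O9-H9 and O9-O1 break. C8-C3 drops to a single bond, O1-C4 rises to a double bond, and C4-O5 drops to a single bond. On the left-hand side, the changed group is joined directly to C4, an atom whose bonds to O1 and O5 change. O1 stands next to C4, and O9 next to O1. On the right-hand side, the group is still on C4, now in the acid, a separate molecule from the epoxide that holds O9, C3 and C8.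

Neither the kind of energy nor the level changes: each number is an electronic reaction energy at B3LYP-D3(BJ)/def2-SVP; one definition serves both members: right-hand side less left-hand side, taken between the separate, relaxed molecules of the two sides; a difference of 1.0 kcal/mol or less is too close to call; above that, the lower reaction energy is the more negative or less positive one; reactants and products keep their gas-phase structures, and the solvent model is applied to these in a single-point calculation.

In the gas phase, -48.9 kcal/mol is computed as the reaction energy of the trifluoromethyl member, -45.3 kcal/mol as that of the methyl member; the two differ by 3.6 kcal/mol, with the trifluoromethyl member the lower.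

For the reaction energy in a conductor-like polarizable continuum model of toluene the calculation returns -50.3 kcal/mol for the trifluoromethyl member and -46.0 kcal/mol for the methyl member: the trifluoromethyl member is lower in reaction energy by 4.3 kcal/mol.

Run the methyl member's reaction forwards and the trifluoromethyl member's backwards, on paper: the energy of that exchange is the methyl member's reaction energy less the trifluoromethyl member's.

The trifluoromethyl member's reaction energy shifts by -1.4 kcal/mol between the gas phase and the conductor-like model of toluene; the methyl member's shifts by -0.7 kcal/mol; the difference was +3.6 kcal/mol and becomes +4.3 kcal/mol: a change of 0.7 kcal/mol.

For 570 pairs from 412 reactions of the class, a reaction energy shifts by 1.5 kcal/mol in the median, a difference by 0.2 kcal/mol (sizes only); eight in ten differences change by 0.5 kcal/mol at most; a lower member can be named in the gas phase in 314 pairs: in the conductor-like model of toluene the same member is lower in 302, the other in none, and the call is too close in 12; this pair is part of that count.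

For one more pair from the class, carry the difference in the gas phase over unchanged; eight times out of ten the difference in the conductor-like model of toluene lies within 0.5 kcal/mol of that; in 302 of the 314 ranked pairs the lower member stays the same; single reaction energies are shifted at least twice as much, 1.5 kcal/mol against 0.2 kcal/mol in the median; the 0.5 kcal/mol reflects how the differences scatter, not how accurate the continuum model is.

This pair: a change of 0.7 kcal/mol in the difference, outside the 0.5 kcal/mol that covers eight pairs in ten; and the trifluoromethyl member keeps the lower reaction energy from the gas phase to the conductor-like model of toluene.

How often such an estimate holds was counted on some computed cases of the class; for further cases it may hold less often.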